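`Clc1ccccc1[C@H:6]1[CH:5]=[CH:7][CH2:3]1`

Read from the structures as drawn, the reacting carbons carry one substituent, an aryl group on C6, in `Clc1ccccc1[C@H:6]1[CH:5]=[CH:7][CH2:3]1>>Clc1ccccc1/[CH:6]=[CH:5]\[CH:7]=[CH2:3]`. As drawn, from left to right, this step is an electrocyclic ring opening of a cyclobutene.

The reactant is a four-membered carbocycle made up of C6, C5, C7 and C3. C6 is the one ring carbon with a substituent. It bears a hydrogen and the aryl group, a benzene ring with a chlorine atom on the ring carbon adjacent to the one bonded to C6. C6 is also a stereocentre, and the drawing fixes its configuration. C5 and C7 are the two alkene carbons of the ring, each with one hydrogen; C5 is bonded to C6, and C7 is bonded to C3. C3 is a methylene group, and its bond to C6 closes the ring. C6 and C3 are the two saturated ring carbons, and the bond between them lies opposite the ring's double bond.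

C6-C3 breaks, and the ring opens. C6-C5 rises to a double bond. C7-C3 rises to a double bond. C5-C7 drops to a single bond. No bond forms between atoms that were unconnected in the reactant, and the benzene ring and its chlorine atom stand outside the list of changes.

The product, `[CH2:3]=[CH:7]/[CH:5]=[CH:6]\c1ccccc1Cl`, is an open-chain conjugated diene. Its new features are the two double bonds: the aryl group now stands on an alkene carbon, C6, drawn cis to C7 across C6-C5, and C3 is a terminal methylene group. The stereocentre of the reactant is gone.

Both barriers count from the reactant at its lowest located minimum, at B3LYP-D3(BJ)/def2-SVP, with geometries and harmonic frequencies of that level, as an ideal gas at 298.15 K and 1 atm; in this class one molecule passes through the saddle point. From electronic to Gibbs free energy a barrier adds three changes: zero-point energy, thermal enthalpy, and entropy times minus the temperature. 35.3 kcal/mol in electronic energy, 33.5 kcal/mol in free energy: a correction of -1.8 kcal/mol. 208 reactions counted for the class: a median correction of -1.8 kcal/mol, four in five between -2.5 kcal/mol and -1.3 kcal/mol; here it lies inside that range. Among these reactions a correction of -1.8 kcal/mol brought the electronic barrier to the one in free energy, within a margin of 0.7 kcal/mol, in at least four cases in five. 35.3 kcal/mol less 1.8 kcal/mol leaves 33.5 kcal/mol; computed: 33.5 kcal/mol; the gap, 0.0 kcal/mol, lies inside the margin.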